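`C[N+:5](=[CH2:6])[N-:1]C(=O)C(F)(F)F.Clc1cccc([C:9]#[CH:4])c1>>C[N:5]1[CH2:6][CH:4]=[C:9](c2cccc(Cl)c2)[N:1]1C(=O)C(F)(F)F`

`COC(=O)[N-:1][N+:5](C)=[CH2:6].Clc1cccc([C:9]#[CH:4])c1>>COC(=O)[N:1]1[N:5](C)[CH2:6][CH:4]=[C:9]1c1cccc(Cl)c1`

The two reactions shown share their class: either one, taken from left to right as drawn, is a 1,3-dipolar cycloaddition of an azomethine imine to an alkyne.

Both left-hand sides contain the same terminal alkyne, in which C9 bears a chlorophenyl ring and C4 bears hydrogen. Beside it stands an azomethine imine with the atom chain C6, N5, N1. In that imine, C6 is a methylene end doubly bonded to N5, N5 carries a methyl group and the formal positive charge, and N1 carries the formal negative charge and a carbonyl carbon. The right-hand side of each reaction is one neutral molecule with a five-membered ring of two nitrogens and three carbons. The right-hand side has two bonds that the left-hand side lacks: C6-C4 and N1-C9. C6-N5 is double on the left and single on the right, and C4-C9 is triple on the left and double on the right. The formal charges on N5 and N1 are gone on the right-hand side. The one group that is changed sits on the carbonyl carbon: a trifluoromethyl group in the trifluoromethyl member, and in the methoxy member a methoxy group joined there through its oxygen. The carbonyl carbon is bonded to N1, and it stands between the changed group and N1 on both sides of each reaction.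

One definition serves both members: right-hand side less left-hand side, taken between the separate, relaxed molecules of the two sides; which member has the lower, that is the more negative, reaction energy is said only for differences above 1.0 kcal/mol; structures are not part of the comparison: reactants and products are those of B3LYP-D3(BJ)/def2-SVP, and so are the harmonic frequencies; only the kind of energy changes; level and medium stay B3LYP-D3(BJ)/def2-SVP and the gas phase; the conditions behind a free energy are an ideal gas at 1 atm for each molecule, and 298.15 K; two molecules end as one in both reactions: translation and rotation are given up for vibration, a loss of entropy that the free energy counts and the electronic energy does not.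

For the reaction energy in electronic energy the calculation returns -59.8 kcal/mol for the trifluoromethyl member and -66.4 kcal/mol for the methoxy member: the methoxy member is lower in reaction energy by 6.6 kcal/mol.

In free energy the reaction energy of the trifluoromethyl member is -40.9 kcal/mol and that of the methoxy member -48.5 kcal/mol, so that the methoxy member lies 7.6 kcal/mol lower.

The difference, the methoxy member's reaction energy less the trifluoromethyl member's, is what a formal exchange would cost or give: the methoxy member's reaction forwards together with the trifluoromethyl member's backwards.

The shifts from electronic energy to free energy are +18.9 kcal/mol (the trifluoromethyl member) and +17.9 kcal/mol (the methoxy member): the difference goes from -6.6 kcal/mol to -7.6 kcal/mol, a change of 1.0 kcal/mol.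

For 263 counted pairs from 257 reactions of the class, by size, reaction energies shift by 18.0 kcal/mol in the median and differences change by 0.5 kcal/mol; eight in ten differences change by no more than 1.0 kcal/mol; 197 pairs can be ranked in electronic energy, and in free energy the ranking is unchanged in 194, reversed in none and lost, as too close, in 3; the pairs counted for the class include this pair.

On a further pair from this class, take the difference in free energy to be its value in electronic energy: within 1.0 kcal/mol of that value eight times out of ten; in 194 of the 197 ranked pairs the lower member stays the same; one reaction energy alone shifts by 18.0 kcal/mol in the median, at least double the 0.5 kcal/mol of a difference; the counts compare one setting with the other and give no verdict on the harmonic treatment.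

Carried over unchanged, this pair's difference would be off by 1.0 kcal/mol, within the 1.0 kcal/mol allowed; in electronic energy as in free energy, the lower reaction energy belongs to the methoxy member.

How often such an estimate holds was counted on some computed cases of the class; for further cases it may hold less often.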